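`[CH:3]#[CH:6].C[S:1][OH:8]`

Which groups sit on the reacting atoms? S1 bears a methyl group, O8 bears H8, and C3 and C6 each bear one hydrogen, as drawn in `[CH:3]#[CH:6].C[S:1][OH:8]>>C[S@:1]([CH:6]=[CH2:3])=[O:8]`.

As drawn, from left to right, this step is a syn addition of a sulfenic acid to an alkyne over five centres, giving the vinyl sulfoxide.

What are the molecules on each side? The left side holds the alkyne `[CH:3]#[CH:6]`, with two carbons and nothing on them beyond their two hydrogens, and the sulfenic acid `C[S:1][OH:8]`, whose sulfur joins the methyl group to the oxygen. The right side holds one molecule, the vinyl sulfoxide `[CH2:3]=[CH:6][S@@:1](C)=[O:8]`, in which the vinyl group stands on S1 through C6.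

Which bonds are new and which are gone? C3-H8 and C6-S1 are new on the product side, and O8-H8 is gone: H8 passes from O8 to C3.

What else differs in the drawing? C3-C6, triple on the left, is drawn double on the right, and the link between sulfur and oxygen, single on the left, is drawn double on the right. C3 ends as a methylene end, and O8 as a terminal oxygen on S1.

The comparison is of electronic energies in the gas phase; the geometries come from B3LYP-D3(BJ)/def2-SVP and stay the same at both levels; each reaction energy is taken between the separate, relaxed molecules of the two sides. For this step the calculation gives a reaction energy of -27.7 kcal/mol at B3LYP-D3(BJ)/def2-SVP and of -34.7 kcal/mol at B3LYP-D3(BJ)/def2-TZVP; the shift is -7.0 kcal/mol. Over 289 counted steps of this class, the shift has its median at -5.9 kcal/mol; -6.6 kcal/mol to -4.5 kcal/mol holds eight of ten; this step, one of those counted, lies under that span. With a further step of this class in hand, the estimate of the reaction energy at B3LYP-D3(BJ)/def2-TZVP is the value at B3LYP-D3(BJ)/def2-SVP less 5.9 kcal/mol, allowing 1.4 kcal/mol, that span's farthest reach from its median; what the margin covers is the shift's spread among the counted steps, not the error of either level. For this step the rule yields -27.7 kcal/mol less 5.9 kcal/mol, that is -33.6 kcal/mol; the calculation at B3LYP-D3(BJ)/def2-TZVP has -34.7 kcal/mol, a gap of 1.1 kcal/mol, inside the margin; a step beyond the span's end nearer the median can still lie inside the margin, which is the span's longer side.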